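The forecaster saw only the structures, the bonds that change and the question put to it. It saw no number of the calculation: no energy, no length and no bond order lay within its view.

The step as drawn is `C=[C:8](C)[NH2:2].C[C:1](O)=[C:7](C)C>>C=[C:8](C)[C@:1](C)(O)[C:7](C)(C)[NH2:2]`. Partner A is `C=[C:8](C)[NH2:2]`, which bears N2 and C8, and partner B is `C[C:7](C)=[C:1](C)O`, which bears C1 and C7. In partner A, C8 carries the amino group N2, a methyl group and a methylene end. In partner B, C1 carries a hydroxyl group and a methyl group, C7 carries two methyl groups, and a double bond joins C1 and C7. Reading across to the product, C1-C8 forms, C7-N2 forms, C8-N2 breaks and C1-C7 drops to a single bond. The amino group has thus moved from C8 to C7, and the methylene end of C8 remains as drawn. At the transition state, the reacting atoms C1, C7, C8 and N2 form a ring of four atoms.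

The forecaster reasoned that an exchange through four centres would be electronically disfavoured. The barrier should then stand above what a polar addition would cost. The forecaster argued that the polarities of both partners were mismatched with the bond changes. The forecaster mistakenly judged C8 electron rich, though the electron-rich carbon of this enamine is the methylene end, and so saw a mismatch in C8 having to accept a bond from C1. The forecaster thought C1 the less nucleophilic end of partner B, while the nucleophilic end C7 would have to take the nitrogen. The forecaster expected a further cost from the substitution at C1 and C7 in the product. The forecaster assumed that the step would have little net thermodynamic pull, so the transition state should sit roughly midway. The forecaster concluded that the position would be central. The forecaster expected C1-C8 to be partially made at the transition state. C7-N2 should be slightly longer, with the amino group still attached to C8.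

The optimised transition state carries a single imaginary frequency of 469i cm-1, and the path runs in one stage. Start with the carbon-carbon bond that forms. The path shows C1-C8 measuring 1.54 Å at the product end of the path and C1-C8 measuring 1.77 Å at the transition state. The forecast of 2.10 Å for C1-C8 was 0.33 Å too long. On the nitrogen's side, the structures give C7-N2 measuring 1.47 Å at the product end of the path and C7-N2 measuring 1.95 Å at the transition state. The forecast of 2.15 Å for C7-N2 was 0.20 Å too long. The bond that breaks has C8-N2 measuring 1.39 Å at the reactant end of the path and C8-N2 measuring 1.51 Å at the transition state.

Lengths are one measure of the structure, and bond orders are another. Charges are IAO charges and bond orders are Wiberg bond orders in the IAO basis, at B3LYP-D3(BJ)/def2-SVP. The transition state has a bond order of 0.67 for C1-C8 at the transition state, a bond order of 0.47 for C7-N2 and a bond order of 0.88 for C8-N2. For the drawn double bond of partner B, the calculation has a bond order of 1.07 for C1-C7. In terms of progress, C1-C8 has made 69% of its change in bond order, C7-N2 has made 47% of its change in bond order and C8-N2 has made 23% of its change in bond order. On average the three forming and breaking bonds stand at 46% of their change in bond order, with a synchronicity of 0.75 at the transition state. C1-C8 is further along than C7-N2 at the transition state. Along the path C1-C8 changes before C8-N2, and along the path C7-N2 changes before C8-N2. The blind forecast that the transition state would be central holds: this is a central transition state.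

The imaginary mode gives a further view of this structure. Of the stretching of the three forming and breaking bonds in the imaginary mode, C7-N2 makes up 77%, while of the stretching of the three forming and breaking bonds in the imaginary mode, C1-C8 makes up 21%. For the frontier orbitals of the two partners, the gap from the HOMO of partner A to the LUMO of partner B at B3LYP-D3(BJ)/def2-SVP, 6.6 eV, and the gap from the HOMO of partner B to the LUMO of partner A at B3LYP-D3(BJ)/def2-SVP, 6.5 eV, are about the same.

What remains is the energy of the step. Unless something else is named, an energy here is an electronic energy at ωB97M-V/def2-TZVP on geometries from B3LYP-D3(BJ)/def2-SVP in the gas phase, and a barrier is counted from the complex of the two partners. The cost of reshaping the partners comes next. The electronic distortion energy of partner A at B3LYP-D3(BJ)/def2-SVP in the gas phase, 42.2 kcal/mol, is larger than that of partner B, 29.9 kcal/mol. Set against this stands an electronic interaction energy of -9.4 kcal/mol between the two distorted partners at the transition state at B3LYP-D3(BJ)/def2-SVP in the gas phase. Across the whole step, the calculation has a reaction energy of -6.6 kcal/mol in electronic energy between the minima at the two ends of the path at ωB97M-V/def2-TZVP//B3LYP-D3(BJ)/def2-SVP in the gas phase. One measure of the climb is a barrier of 62.8 kcal/mol in electronic energy above the separated molecules at B3LYP-D3(BJ)/def2-SVP in the gas phase. The other is a barrier of 72.6 kcal/mol in electronic energy above the complex of the two partners at ωB97M-V/def2-TZVP//B3LYP-D3(BJ)/def2-SVP in the gas phase. The blind forecast of 45.0 kcal/mol for the barrier in electronic energy above the complex of the two partners at ωB97M-V/def2-TZVP//B3LYP-D3(BJ)/def2-SVP in the gas phase was 27.6 kcal/mol too low.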